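`C[c:9]1o[c:1](C)[cH:3][cH:6]1.Clc1ccccc1[CH:8]=[O:5]`

What does it do to the cycloaddition of dimethylfuran with an aldehyde when the 2-chlorophenyl group on C8 is exchanged for a difluoromethyl group? In `C[c:9]1o[c:1](C)[cH:3][cH:6]1`, C9 and C1 each carry a methyl group and stand next to the ring oxygen. In `Clc1ccccc1[CH:8]=[O:5]`, C8 carries the 2-chlorophenyl group and is double-bonded to O5, and in `FC(F)[CH:8]=[O:5]` the same atom carries the difluoromethyl group. The reaction of the 2-chlorophenyl member is drawn as `C[c:9]1o[c:1](C)[cH:3][cH:6]1.Clc1ccccc1[CH:8]=[O:5]>>C[C@:9]12O[C@:1](C)([CH:3]=[CH:6]1)[O:5][C@H:8]2c1ccccc1Cl`. Two bonds form, C9-C8 and C1-O5. In the product C6-C3 rises to a double bond, while C8-O5, C9-C6 and C3-C1 each drop to a single bond. The one change therefore sits directly on C8, an atom that gains a bond.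

From the structures one would expect donation from the furan into the carbonyl to carry the step. Anything that makes the carbonyl more electrophilic should then lower the barrier. The forecaster reasoned that the two fluorines of the difluoromethyl group would withdraw density and pull the empty carbonyl orbital down in energy. It judged that the 2-chlorophenyl group would be a weaker activator, since the aryl ring would stabilize the starting aldehyde by conjugation and lose that conjugation as C8 pyramidalizes. The forecaster concluded that the difluoromethyl member would have the lower barrier, and it guessed a figure for the gap.

Unless something else is named, barriers are counted from the separated molecules and given in electronic energy, in the gas phase, at ωB97M-V/def2-TZVP//B3LYP-D3(BJ)/def2-SVP. Taking the direction of the effect, the blind forecast that the difluoromethyl member would have the lower barrier holds: the barrier in electronic energy above the separated molecules at ωB97M-V/def2-TZVP//B3LYP-D3(BJ)/def2-SVP in the gas phase for the difluoromethyl member, 15.5 kcal/mol, is lower than that for the 2-chlorophenyl member, 19.2 kcal/mol. The blind forecast of 4.0 kcal/mol for the gap by which the difluoromethyl member would lie below the other, both barriers taken in electronic energy above the separated molecules at ωB97M-V/def2-TZVP//B3LYP-D3(BJ)/def2-SVP in the gas phase, came out 0.3 kcal/mol too large, which counts as a hit.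

Between the two members, the barrier in electronic energy above the separated molecules at ωB97M-V/def2-TZVP//B3LYP-D3(BJ)/def2-SVP in the gas phase of the 2-chlorophenyl member lies 3.7 kcal/mol above that of the difluoromethyl member. Set beside that, the barrier in electronic energy above the separated molecules at B3LYP-D3(BJ)/def2-SVP in the gas phase for the difluoromethyl member, 13.1 kcal/mol, is lower than that for the 2-chlorophenyl member, 18.8 kcal/mol.

Now the two transition states. Each is exo, with the reacting atoms in a ring of six. The bond orders are of Wiberg's kind, in the IAO basis, at B3LYP-D3(BJ)/def2-SVP. The varied group stands on C8, and the next bond to ask about is C9-C8, the new bond that joins C8 to the furan ring. The share of its change in bond order that C9-C8 has made at the transition state of the difluoromethyl member, 60%, and that at the transition state of the 2-chlorophenyl member, 61%, are about the same. The other new bond, C1-O5, closes on the oxygen of the same carbonyl. The share of its change in bond order that C1-O5 has made at the transition state of the 2-chlorophenyl member, 47%, is larger than that at the transition state of the difluoromethyl member, 37%. Within the fluorinated aldehyde's reaction, C9-C8 is further along than C1-O5 at the transition state of the difluoromethyl member. On average the two forming bonds stand at 49% of their change in bond order at the transition state of the difluoromethyl member, and on average the two forming bonds stand at 54% of their change in bond order at the transition state of the 2-chlorophenyl member.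

How evenly do the two forming bonds change? The synchronicity at the transition state of the difluoromethyl member, 0.76, is smaller than that at the transition state of the 2-chlorophenyl member, 0.88. On the position along the path, the transition state is central in both members.

Where does the step end? The products as drawn are `C[C@]12C=C[C@](C)(O1)[C@H](c1ccccc1Cl)O2` and `C[C@]12C=C[C@](C)(O1)[C@H](C(F)F)O2`. The reaction energy in electronic energy between the separate, relaxed molecules of the two sides at ωB97M-V/def2-TZVP//B3LYP-D3(BJ)/def2-SVP in the gas phase for the difluoromethyl member, -8.0 kcal/mol, is lower than that for the 2-chlorophenyl member, -1.9 kcal/mol.

Does the share of change made by C1-O5 at the transition state go along with the barrier here?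

In this pair the lower barrier in electronic energy above the separated molecules at ωB97M-V/def2-TZVP//B3LYP-D3(BJ)/def2-SVP in the gas phase goes with the smaller share of its change in bond order that C1-O5 has made at the transition state.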